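Which bonds have to be made and broken, and between which labelled atoms, in the step `C[CH2:5][C:8](=O)[N:1]=[N+:4]=[N-:9]>>C[CH2:5][N:1]=[C:8]=O.[N:4]#[N:9]`?

The step drawn here, read from left to right, is a Curtius rearrangement.

C5-N1 forms, while C5-C8 and N1-N4 break. The left side holds one molecule, the acyl azide `C[CH2:5][C:8](=O)[N:1]=[N+:4]=[N-:9]`. C5 is a methylene carbon that carries a methyl group and is bonded to the carbonyl carbon C8. C8 also bears the oxygen and N1. N1 begins the azide chain N1, N4, N9, with a formal positive charge on N4 and a formal negative charge on N9. The right side holds two molecules. The first is the isocyanate `C[CH2:5][N:1]=[C:8]=O`, in which C5 and its methyl group form an ethyl group on N1. C8-N1 rises to a double bond, and C8 keeps its double bond to oxygen. The other is dinitrogen `[N:4]#[N:9]`, whose N4-N9 is drawn as a triple bond and carries no formal charges.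

All energies are electronic energies in the gas phase; by reaction energy is meant the difference between the separate, relaxed molecules of the two sides; only the level of the energy changes: the geometries are those of B3LYP-D3(BJ)/def2-SVP. At B3LYP-D3(BJ)/def2-SVP this step's reaction energy is -43.0 kcal/mol; at B3LYP-D3(BJ)/def2-TZVP it is -47.8 kcal/mol; that is a shift of -4.8 kcal/mol. Within the class, over 224 counted steps, the median shift is -4.8 kcal/mol and eight of ten fall between -5.4 kcal/mol and -4.5 kcal/mol; this step is among those counted and lies inside that span. For a further step in this class, its reaction energy at B3LYP-D3(BJ)/def2-SVP less 4.8 kcal/mol stands for the one at B3LYP-D3(BJ)/def2-TZVP, with a margin of 0.6 kcal/mol (how far the span above reaches from its median); such a margin covers the move from one level to the other and says nothing of the error left at the second. Worked on this step, -43.0 kcal/mol less 4.8 kcal/mol makes -47.8 kcal/mol: the value at B3LYP-D3(BJ)/def2-TZVP, to the tenth.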